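`CC(C)/[C:3](C)=[S+:9]/[O-:5].C[C:8]#[C:1]Br>>CC(C)[C@@:3]1(C)[S:9][O:5][C:1](Br)=[C:8]1C`

`C/[C:3](C1OCCO1)=[S+:9]\[O-:5].C[C:8]#[C:1]Br>>C[C@:3]1(C2OCCO2)[S:9][O:5][C:1](Br)=[C:8]1C`

As drawn, from left to right, either reaction is a 1,3-dipolar cycloaddition of a sulfine (a thiocarbonyl oxide) to an alkyne.

The single change between the two structures is the group on C3: the isopropyl member carries an isopropyl group there, the 1,3-dioxolan-2-yl member a 1,3-dioxolan-2-yl group, a saturated five-membered ring in which the carbon bonded to C3 stands between two ring oxygens. Everything else in the two drawings is the same. C3 also bears a methyl group and is double-bonded to S9, which carries a positive formal charge; S9 in turn holds O5, which carries a negative formal charge. The partner in both reactions is an alkyne with a methyl group on C8 and a bromine atom on C1. Two bonds form, C3-C8 and O5-C1, joining the ends of the three-atom unit C3, S9, O5 to the two alkyne carbons. No bond breaks as drawn; C3-S9 drops to a single bond, and C8-C1, triple in the alkyne, is a double bond in the product. The changed group therefore sits directly on an atom that gains a bond. Each product is a neutral ring of five atoms, C3, S9, O5, C1 and C8, with bromine on C1, methyl on C8, and C3 a stereocentre bearing methyl and the changed group.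

A gap is called only where it is larger than 1.0 kcal/mol; both members' barriers are counted from the separated molecules; one set of geometries, from the gas phase, serves both media; every barrier below is an electronic energy at B3LYP-D3(BJ)/def2-SVP. The barriers in the gas phase are 17.6 kcal/mol for the isopropyl member and 16.5 kcal/mol for the 1,3-dioxolan-2-yl member; the 1,3-dioxolan-2-yl member's is the lower by 1.1 kcal/mol. In a conductor-like polarizable continuum model of acetonitrile, the isopropyl member has a barrier of 19.6 kcal/mol and the 1,3-dioxolan-2-yl member one of 18.5 kcal/mol, a gap of 1.1 kcal/mol with the 1,3-dioxolan-2-yl member as the lower. From the gas phase to the conductor-like model of acetonitrile the isopropyl member's barrier moves by +2.0 kcal/mol and the 1,3-dioxolan-2-yl member's by +2.0 kcal/mol: taken as the 1,3-dioxolan-2-yl member's barrier less the isopropyl member's, the gap is -1.1 kcal/mol before the change and after, the same to the tenth. For the 562 pairs counted in this class, which 457 reactions make up, a single barrier moves by a median of 3.0 kcal/mol, the gap of a pair by a median of 0.4 kcal/mol, signs left aside; eight of ten gaps stay within 1.0 kcal/mol; counted over the 276 pairs whose gap is called in the gas phase: the same order in the conductor-like model of acetonitrile in 221, the other order in 1, too close to call in 54; the count takes in this pair too. When a further pair of the class is taken up, the estimate of the gap in the conductor-like model of acetonitrile is the gap in the gas phase, to within 1.0 kcal/mol in eight cases of ten; against a gap's 0.4 kcal/mol, a barrier's own median move is 3.0 kcal/mol: twice as much or more; the 1.0 kcal/mol comes from the spread of the gaps' moves and says nothing of the error of the continuum model. This pair's own move of the gap, 0.0 kcal/mol, lies within the 1.0 kcal/mol that covers eight cases of ten; the order of the two holds, with the 1,3-dioxolan-2-yl member the lower in the gas phase as in the conductor-like model of acetonitrile.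

How often such an estimate holds was counted on some computed cases of the class; for further cases it may hold less often.

A basis as small as def2-SVP describes oxidised sulfur poorly. Outside that comparison, on the same geometries, the more reliable ωB97M-V/def2-TZVP gives gas-phase barriers of 27.3 kcal/mol for the isopropyl member and 26.8 kcal/mol for the 1,3-dioxolan-2-yl member.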